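In `C/[N:4]=[C:6](\C(F)(F)F)[O:9][c:1]1ccccc1` the double bond joins N4 to C6. N4 carries a methyl group as its only other substituent. C6 carries a trifluoromethyl group and O9, and O9 is bonded in turn to C1, a carbon of an otherwise unsubstituted phenyl ring. Across the double bond, the methyl group stands on the same side as the trifluoromethyl group and opposite O9. The product of the step is `C[N:4]([C:6](C(F)(F)F)=[O:9])[c:1]1ccccc1`. As drawn, from left to right, this step is a Chapman rearrangement. The reacting atoms make up the chain C1, O9, C6, N4, with C6 in the middle, bonded to both heteroatoms. C1 and N4, the two ends of this chain, are three bonds apart in the reactant. The phenyl ring changes its point of attachment: the C1-O9 bond breaks and a new bond, C1-N4, forms. Both of these changes lie at C1, which stays bonded to its two ring neighbours. The other two changes lie in the middle of the chain: C6-N4 drops to a single bond and O9-C6 rises to a double bond. The molecular formula is the same on both sides, so the step is an isomerisation of a single molecule, with no partner. New in the product is an amide group: N4 bears three carbons, the methyl carbon, C1 and C6, all through single bonds, while C6 bears the trifluoromethyl group and a carbonyl oxygen, O9, which has no other bond. Geometries from B3LYP-D3(BJ)/def2-SVP; on them electronic energies in the gas phase, barriers from the reactant at its lowest located minimum. Between B3LYP-D3(BJ)/def2-SVP and B3LYP-D3(BJ)/def2-TZVP this step's barrier moves by -1.9 kcal/mol: from 43.7 kcal/mol to 41.8 kcal/mol. For that change the class's median is -0.5 kcal/mol over 117 steps computed alike; eight of ten lie between -1.8 kcal/mol and +0.1 kcal/mol; this step lies under the lower end of that span. Between B3LYP-D3(BJ)/def2-SVP and B3LYP-D3(BJ)/def2-TZVP the class's median move is small, -0.5 kcal/mol: on a next step of this class computed alike it is the allowance that counts: 1.3 kcal/mol around the barrier at B3LYP-D3(BJ)/def2-SVP with the median added, as in eight of ten or more of these steps. For this step the sum is 43.2 kcal/mol and the barrier at B3LYP-D3(BJ)/def2-TZVP 41.8 kcal/mol: 1.4 kcal/mol apart, outside the allowance; taken as it is, the barrier at B3LYP-D3(BJ)/def2-SVP misses that at B3LYP-D3(BJ)/def2-TZVP by 1.9 kcal/mol; this step is one of the 117 steps counted.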